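The reactant `C[C@:7]1(c2cccc(C#N)c2)[CH2:5][C:3](=O)[O:9]1` is built around a four-membered ring. C7 in that ring is a quaternary carbon: it carries a methyl group and an aryl ring, and it is joined to the ring oxygen O9 and to the methylene C5. The aryl ring bears a cyano group meta to its point of attachment. C3 is the carbonyl carbon of the ring, with a double-bonded oxygen outside the ring and single bonds to C5 and O9. The step breaks two bonds, C5-C3 and C7-O9. The two products are the alkene `[CH2:5]=[C:7](C)c1cccc(C#N)c1` and carbon dioxide `O=[C:3]=[O:9]`. C5-C7 rises to a double bond, and O9-C3 rises to a double bond. What the drawings leave open is how far each bond has gone at any point on the way, and how high the way leads.

The forecaster pictured a single cycloreversion with one transition state. The forecaster judged C7-O9 to be the weak point of the ring. Stretching that bond should build positive character at C7, and the methyl group and above all the aryl ring should delocalise it. The departing oxygen should take up negative charge in its carbonyl group. C5-C3 would have no comparable help, so the forecaster expected it to lengthen later. On the energy side the forecaster expected a step that releases energy and a central transition state. The forecaster reasoned that the tertiary benzylic carbon would lower the cost of the step. The forecaster reasoned that the cyano group would add a little to that cost through its inductive pull.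

Two conventions apply to the path described next. Unless something else is named, an energy here is an electronic energy at B3LYP-D3(BJ)/def2-SVP in the gas phase, and a barrier is counted from the minimum at the reactant end of the path. By bond order is meant the Wiberg bond order in the IAO basis.

The atoms to watch along the path are those of the two ring bonds that break. 4% into the stretch of the path in which the bonds change, the electronic energy at B3LYP-D3(BJ)/def2-SVP in the gas phase stands at 8.9 kcal/mol above the minimum at the reactant end of the path; C5-C3 is 1.51 Å long (bond order 0.94), C7-O9 is 1.67 Å long (0.77).

Where does the transition state lie on this path? The transition state comes at 56% of the stretch of the path in which the bonds change. The molecule to look at next stands at the top of the climb. 56% into the stretch of the path in which the bonds change, the electronic energy at B3LYP-D3(BJ)/def2-SVP in the gas phase stands at 32.4 kcal/mol above the minimum at the reactant end of the path; C5-C3 is 1.71 Å long (bond order 0.65), C7-O9 is 2.26 Å long (0.15).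

For the step the calculation gives a barrier in electronic energy above the minimum at the reactant end of the path at B3LYP-D3(BJ)/def2-SVP in the gas phase that comes to 32.4 kcal/mol. Right beside it stands a barrier in electronic energy above the minimum at the reactant end of the path at ωB97M-V/def2-TZVP//B3LYP-D3(BJ)/def2-SVP in the gas phase that comes to 38.9 kcal/mol. On the height of the climb, the blind forecast of 31.0 kcal/mol for the barrier in electronic energy above the minimum at the reactant end of the path at B3LYP-D3(BJ)/def2-SVP in the gas phase came out 1.4 kcal/mol too low, which counts as a hit.

Now the place of the saddle point. The blind forecast that the transition state would be central holds: judged by how far the bond changes have come, the transition state is central.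

Do the two ring bonds change together or one after the other? C7-O9 is half changed at 37% of the stretch of the path in which the bonds change; C5-C3 is half changed at 64% of that stretch. The blind forecast that C7-O9 would change before C5-C3 along the path holds: along the path C5-C3 lags behind C7-O9.

There remains the shape of the path as a whole: the forecast that the path would run in one stage holds: the path runs in one stage.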